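The bonds to be made and broken carry their atom labels in the reaction as drawn: `CN(C)/[CH:10]=[CH:6]/C#N.C[C:7](=[O:1])[O:3][OH:9]>>CN(C)[C@@H:10]1[C@@H:6](C#N)[O:9]1.C[C:7]([OH:1])=[O:3]`. As drawn, from left to right, this step is an epoxidation of an alkene by a peracid (the Prilezhaev reaction).

Two molecules stand on the left. The alkene `CN(C)/[CH:10]=[CH:6]/C#N` has its carbon-carbon double bond between C10 and C6. C10 bears a dimethylamino group and one hydrogen, and C6 bears a cyano group and one hydrogen. The peracid `C[C:7](=[O:1])[O:3][OH:9]` is a short chain with three oxygens in it. C7 carries a methyl group and a double bond to O1. A single bond joins C7 to O3, a single bond joins O3 to O9, and O9 bears H9.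

Three bonds form, two break, and three others change order. The alkene side is the place to start. C10-O9 forms and C6-O9 forms, so O9 is joined to both alkene carbons. C10-C6 drops to a single bond. O9-O3 breaks, and O9-H9 breaks in the same step, which takes O9 away from the peracid altogether.

The peracid side has its own three changes. H9-O1 forms, so the hydrogen that O9 carried on the left is on the oxygen drawn as the carbonyl oxygen. C7-O1 drops to a single bond, and O3-C7 rises to a double bond. The two oxygens on C7 have traded roles. The bonds inside the dimethylamino, cyano and methyl groups are absent from the list of changes.

What is new in `CN(C)[C@H:10]1[O:9][C@@H:6]1C#N` is a three-membered ring of C10, C6 and O9. The other product, `CC(=O)O`, is acetic acid.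

B3LYP-D3(BJ)/def2-SVP for energies, geometries and harmonic frequencies alike, ideal gases at 298.15 K and 1 atm each; in this class two molecules meet at the saddle point, and barriers count from the separated molecules. A Gibbs free energy of activation adds to the electronic barrier the changes in zero-point energy, thermal enthalpy and, times minus the temperature, entropy. A correction of +11.9 kcal/mol leads from 7.8 kcal/mol in electronic energy to 19.7 kcal/mol in free energy. The entropy term alone comes to +11.8 kcal/mol: at the saddle point two molecules move as one unit, and free motion has turned into vibration. 177 reactions counted for the class: a median correction of +10.8 kcal/mol, four in five between +10.2 kcal/mol and +11.8 kcal/mol; here it lies over that range. Adding 10.8 kcal/mol to the electronic barrier of each of these reactions gave the one in free energy to within 1.0 kcal/mol in at least four cases in five: the margin to keep. This reaction's own sum, 18.6 kcal/mol, misses the computed 19.7 kcal/mol by 1.1 kcal/mol: outside the margin.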